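I start where the forecaster started. The forecaster thought of a shift of the dimethylamino group from one ring carbon to its neighbour, all in a single motion.

Let me lay out the structures for myself. The reactant is `C[N:4](C)[C:2]1(C)[O:5][CH:6]1O`. It holds a ring of three atoms: C2, O5 and C6. C2 carries a methyl group and the dimethylamino nitrogen N4. C6 carries a hydrogen and a hydroxyl group. The product is `C[N:4](C)[CH:6](O)[C:2](C)=[O:5]`. There the ring is gone. N4 now sits on C6, next to the hydroxyl group, and C2 is the carbon of a methyl ketone.

I list the changes. C6-N4 forms. C6-O5 breaks. N4-C2 breaks. C2-O5 rises to a double bond. The reacting atoms N4, C2, O5 and C6 make a ring of four atoms at the transition state. Nothing else enters or leaves the skeleton.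

Now the forecaster's reasoning, step by step. The forecaster pictured the nitrogen bridging the two carbons while the ring oxygen departs from C6. It reasoned that the lone pair on the nitrogen would act as the nucleophile and that the ring oxygen would act as the leaving group. The forecaster argued that no acid is at hand to help the departing oxygen, so the negative charge building there should be poorly stabilised in the gas phase. It thought the amine should be a competent migrating group. It thought as well that the substituents on C2 should help with the positive character developing there. Even so, the forecaster judged that an uncatalysed ring opening coupled to a migration should be costly, and it guessed its barrier on that ground.

On geometry, the forecaster pictured the nitrogen roughly midway between the two carbons. It expected the new bond to nitrogen and the stretched bond to oxygen to be of equal length at the saddle point. The forecaster reasoned that making and breaking would be roughly balanced and that the gain from the carbonyl group would be still undeveloped there. The forecaster concluded that the transition state should be central.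

That is the forecast. I turn to the calculation.

Geometry comes before energy. The saddle point found by the calculation shows lengths of 2.19 Å for C6-N4 and 2.23 Å for C6-O5 and 1.54 Å for N4-C2 at the transition state. So the nitrogen sits closer to C2 than in the forecaster's roughly midway picture. For reference, the calculation gives C6-O5 measuring 1.42 Å at the reactant end of the path and N4-C2 measuring 1.45 Å. The new bond ends as C6-N4 measuring 1.45 Å at the product end of the path. The saddle point has a single imaginary frequency of 227i cm-1, and in that motion C6-N4 makes up 51% of the stretching of the three forming and breaking bonds in the imaginary mode.

How far has each bond gone? A convention is needed here: bond orders are Wiberg bond orders in the IAO basis and charges are IAO charges, at B3LYP-D3(BJ)/def2-SVP. By the calculation, C6-O5 has made 78% of its change in bond order at the transition state, while C6-N4 has made 28% of its change in bond order. By this measure, breaking at C6 runs further ahead of making than in the rough balance that the forecaster expected. For the old bond to nitrogen, N4-C2 has made 21% of its change in bond order. As an overall figure, the three forming and breaking bonds have made 42% of their change in bond order on average. On the course of events, along the path the bonds change in one stage, and along the path C6-N4 lags behind C6-O5.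

What about the oxygen? The calculation gives a charge of -0.43 e on O5 at the reactant end of the path, and then a charge of -0.66 e on O5 at the transition state. Its bond to the ketone carbon appears as C2-O5 with a bond order of 1.22.

Now I need an energy, and its convention comes with it: what follows is electronic energy at ωB97M-V/def2-TZVP on geometries from B3LYP-D3(BJ)/def2-SVP in the gas phase wherever nothing else is named, with each barrier counted from the minimum at the reactant end of the path. For the climb the calculation gives a barrier of 43.0 kcal/mol in electronic energy above the minimum at the reactant end of the path at ωB97M-V/def2-TZVP//B3LYP-D3(BJ)/def2-SVP in the gas phase. Across the whole step it gives a reaction energy of -20.8 kcal/mol in electronic energy between the minima at the two ends of the path at ωB97M-V/def2-TZVP//B3LYP-D3(BJ)/def2-SVP in the gas phase.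

I go through the verdicts one at a time. On the barrier: the blind forecast of 40.0 kcal/mol for the barrier in electronic energy above the minimum at the reactant end of the path at ωB97M-V/def2-TZVP//B3LYP-D3(BJ)/def2-SVP in the gas phase came out 3.0 kcal/mol too low. On the new bond to nitrogen: the blind forecast of 1.95 Å for C6-N4 at the transition state came out 0.24 Å too short. On the ring bond to oxygen: the forecast of 1.95 Å for C6-O5 came out 0.28 Å too short. On the place of the saddle point along the path: the blind forecast that the transition state would be central holds: the transition state is central.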